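Let us put the step up on the board and take it slowly: `C/[N:5]=[N+:3](\C)[N-:9]c1ccc(Br)cc1.C[C:4]#[CH:8]>>C[N:5]1[N:3](C)[N:9](c2ccc(Br)cc2)[C:4](C)=[CH:8]1`. On the left, N5 carries a methyl group, and so does its neighbour N3, which holds the formal positive charge. N9, bonded to N3, holds the formal negative charge and carries the bromophenyl ring. In the alkyne `[CH:8]#[C:4]C`, C4 carries a methyl group and C8 carries a hydrogen. N5 and N9 are the two ends of the three-nitrogen chain, and each of them meets a carbon of the alkyne. N5-C8 forms, joining the nitrogen with the methyl group to the carbon with the hydrogen. N9-C4 forms, joining the nitrogen with the ring to the carbon with the methyl group. On the right, N5, N3, N9, C4 and C8 make up a five-membered ring. N5-N3 drops to a single bond as drawn, and C8-C4 is drawn double on the right and triple on the left.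

The step drawn here, read from left to right, is a 1,3-dipolar cycloaddition of an azimine to an alkyne.

Our structures all come from one place: the saddle point and the minima on both sides were optimised at B3LYP-D3(BJ)/def2-SVP in the gas phase. At that saddle point, the reacting atoms form a ring of five atoms. Every other level on our board today is a single point on those structures. Two questions stand open. How high is the barrier at each level? And how large is each shift against the level of the optimisation?

Let us fix our terms: unless something else is named, an energy here is an electronic energy at B3LYP-D3(BJ)/def2-SVP in the gas phase, and a barrier is counted from the separated molecules.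

We open the first column with a barrier in electronic energy above the separated molecules at B3LYP-D3(BJ)/def2-SVP in the gas phase that comes to 11.5 kcal/mol. Beneath it we write a reaction energy of -63.9 kcal/mol in electronic energy between the separate, relaxed molecules of the two sides at B3LYP-D3(BJ)/def2-SVP in the gas phase.

The neighbour by name comes next, B3LYP/6-31G(d). Its column opens with a barrier in electronic energy above the separated molecules at B3LYP/6-31G(d)//B3LYP-D3(BJ)/def2-SVP in the gas phase that comes to 18.9 kcal/mol. Beneath that goes a reaction energy of -55.4 kcal/mol in electronic energy between the separate, relaxed molecules of the two sides at B3LYP/6-31G(d)//B3LYP-D3(BJ)/def2-SVP in the gas phase. In electronic energy in the gas phase, the change from B3LYP-D3(BJ)/def2-SVP to B3LYP/6-31G(d)//B3LYP-D3(BJ)/def2-SVP raises the barrier, counted from the separated molecules, by 7.4 kcal/mol.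

Now we keep the basis set of the optimisation and change the functional, to PBE0-D3(BJ)/def2-SVP. Here we write down a barrier in electronic energy above the separated molecules at PBE0-D3(BJ)/def2-SVP//B3LYP-D3(BJ)/def2-SVP in the gas phase that comes to 10.1 kcal/mol. The entry beneath it is a reaction energy of -72.2 kcal/mol in electronic energy between the separate, relaxed molecules of the two sides at PBE0-D3(BJ)/def2-SVP//B3LYP-D3(BJ)/def2-SVP in the gas phase. In electronic energy in the gas phase, the change from B3LYP-D3(BJ)/def2-SVP to PBE0-D3(BJ)/def2-SVP//B3LYP-D3(BJ)/def2-SVP lowers the barrier, counted from the separated molecules, by 1.3 kcal/mol.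

The remaining column belongs to ωB97M-V/def2-TZVP. At its head stands a barrier in electronic energy above the separated molecules at ωB97M-V/def2-TZVP//B3LYP-D3(BJ)/def2-SVP in the gas phase that comes to 16.1 kcal/mol. Beneath it we enter a reaction energy of -63.9 kcal/mol in electronic energy between the separate, relaxed molecules of the two sides at ωB97M-V/def2-TZVP//B3LYP-D3(BJ)/def2-SVP in the gas phase. In electronic energy in the gas phase, the change from B3LYP-D3(BJ)/def2-SVP to ωB97M-V/def2-TZVP//B3LYP-D3(BJ)/def2-SVP raises the barrier, counted from the separated molecules, by 4.7 kcal/mol.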